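Study note, starting from the drawing and from what sits on the reacting atoms: `N[C:3](N)([NH:7][CH3:4])[CH3:9]>>N[C-:3](N)[NH+:7]=[CH2:4].[CH4:9]`. A carbon-hydrogen bond forms, a carbon-carbon bond breaks, a carbon-hydrogen bond breaks and a carbon-nitrogen single bond becomes a double bond: this pattern the step shares with the other members of its class, steps that start from one molecule, all from two public data sets, all recomputed at one level. The class takes in which changing bonds share an atom and leaves out all else in a structure; in size the members go up to 10 non-hydrogen atoms.

The reactant, `[CH3:4][NH:7][C:3]([CH3:9])(N)N`, is an open-chain molecule with no ring anywhere. It has six non-hydrogen atoms, four labelled plus two amino nitrogens. Its centre is C3, a carbon with four single bonds and no hydrogen on it. C3 carries two amino groups, the methyl group C9 and N7. N7 is an amine nitrogen with one hydrogen of its own, and its other substituent is the methyl group C4. The two methyl carbons are therefore linked through C3 and N7, one sitting on carbon and the other on nitrogen. H4 starts as one of the three hydrogens on C4.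

H4 is the atom that changes partner: the C4-H4 bond breaks and the C9-H4 bond forms. The C3-C9 bond breaks in the same step. C9 ends up in methane, `C`, the second product, with the former H4 as its fourth hydrogen.

What is new in the other product, `[CH2:4]=[NH+:7][C-:3](N)N`, is a double bond between N7 and C4, which is now a methylene end. N7 bears a formal plus charge, and C3 bears a formal minus charge and three neighbours.

The two barriers are taken from the minimum at the reactant end of the path; one level serves throughout, B3LYP-D3(BJ)/def2-SVP, for geometries and harmonic frequencies too; free energies are for an ideal gas at 1 atm, 298.15 K; in this class one molecule passes through the saddle point. To the electronic barrier are added the changes in zero-point energy and thermal enthalpy and the entropy term, which is minus the temperature times the change in entropy. This step's barrier is 69.3 kcal/mol in electronic energy and 62.2 kcal/mol in free energy: a correction of -7.1 kcal/mol. By itself the entropy term is -1.3 kcal/mol: on one molecule's way to the saddle point, translation and nearly all rotation stay as they were. 69 of this class's steps give a median correction of -6.3 kcal/mol; their middle four fifths span -7.3 kcal/mol to -4.1 kcal/mol; the step told here lies inside that range. Taking 6.3 kcal/mol off the electronic barrier of each of these steps gave the one in free energy to within 2.2 kcal/mol in at least four cases in five: the margin to keep. Checked on this step itself: 63.0 kcal/mol from the rule, 62.2 kcal/mol from the calculation, a distance of 0.8 kcal/mol, inside the margin. With the geometries unchanged, a better level, ωB97M-V/def2-TZVP, gives this step an electronic barrier of 77.9 kcal/mol.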